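Frontier orbital energies open the reading of the step `Clc1ccc([N:3]=[N+:2]=[N-:9])cc1.C/[CH:7]=[CH:5]\[N+](=O)[O-]>>C[C@@H:7]1[N:9]=[N:2][N:3](c2ccc(Cl)cc2)[C@@H:5]1[N+](=O)[O-]`, in which partner A is `[N-:9]=[N+:2]=[N:3]c1ccc(Cl)cc1`, which bears N2, N3 and N9, and partner B is `C/[CH:7]=[CH:5]\[N+](=O)[O-]`, which bears C5 and C7. Partner A has the HOMO of partner A at -6.4 eV at B3LYP-D3(BJ)/def2-SVP and the LUMO of partner A at -1.3 eV at B3LYP-D3(BJ)/def2-SVP. Partner B has the HOMO of partner B at -8.0 eV at B3LYP-D3(BJ)/def2-SVP and the LUMO of partner B at -2.5 eV at B3LYP-D3(BJ)/def2-SVP. Which pairing of a filled with an empty orbital lies closer? The gap from the HOMO of partner A to the LUMO of partner B at B3LYP-D3(BJ)/def2-SVP, 3.9 eV, is smaller than the gap from the HOMO of partner B to the LUMO of partner A at B3LYP-D3(BJ)/def2-SVP, 6.6 eV.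

The step drawn here, read from left to right, is a 1,3-dipolar cycloaddition of an azide to an alkene.

In the drawn structures, N3 carries the chlorophenyl ring, N9 is the terminal nitrogen, and N2 stands between them. Two bonds have to form: N3-C5, at the carbon bearing the nitro group, and N9-C7, at the carbon bearing the methyl group. C5-C7 drops to a single bond, and N3-N2 drops to a single bond as well. The product holds a new ring of five atoms. Do the new bonds arise in one passage or through an intermediate? Which of them comes first, how far has each come at the transition state, and where between reactant and product does that point lie?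

For these questions, by bond order is meant the Wiberg bond order in the IAO basis, by charge the IAO charge, at B3LYP-D3(BJ)/def2-SVP. In the calculation, the path has a single stage. Along the path N9-C7 changes before N3-C5. The saddle point shows N3-C5 at 2.17 Å and N9-C7 at 1.98 Å at the transition state. The finished ring has N3-C5 measuring 1.42 Å at the product end of the path and N9-C7 measuring 1.48 Å. The bond order of N9-C7 at the transition state, 0.45, is larger than that of N3-C5, 0.31. N3-C5 has covered 30% of the way to its product bond order at the transition state, and N9-C7 has covered 46% of the way to its product bond order. On average the two forming bonds stand at 38% of their change in bond order, and the transition state is early.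

How high does this saddle point lie? Here, unless something else is named, barriers are counted from the separated molecules and given in free energy (low modes after Grimme, 1 M), in the gas phase, at ωB97M-V/def2-TZVP//B3LYP-D3(BJ)/def2-SVP. The calculation gives a 31.9 kcal/mol barrier at ωB97M-V/def2-TZVP//B3LYP-D3(BJ)/def2-SVP in the gas phase, in free energy (low modes after Grimme, 1 M), above the separated molecules. What does it cost to bend each partner into shape? The electronic distortion energy of partner B at B3LYP-D3(BJ)/def2-SVP in the gas phase, 10.0 kcal/mol, is smaller than that of partner A, 24.4 kcal/mol. Set against the attraction of the partners, the 24.4 kcal/mol of electronic energy to distort partner A, the 10.0 kcal/mol of electronic energy to distort partner B and the electronic interaction energy of -22.4 kcal/mol between them add up to the barrier of 12.0 kcal/mol in electronic energy above the separated molecules at B3LYP-D3(BJ)/def2-SVP in the gas phase. Where does the step end? Its balance is a -16.9 kcal/mol reaction energy at ωB97M-V/def2-TZVP//B3LYP-D3(BJ)/def2-SVP in the gas phase, in free energy (low modes after Grimme, 1 M), between the separate, relaxed molecules of the two sides.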